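In `[N-:6]=[N+:3]=[O:8].c1ccc(C[C:7]#[CH:5])nc1>>c1ccc(C[c:7]2[n:6][n:3][o:8][cH:5]2)nc1`, the bonds O8-C5 and N6-C7 have to be made, and none has to be broken. The step drawn here, read from left to right, is a 1,3-dipolar cycloaddition of nitrous oxide to an alkyne. Nitrous oxide, `[N-:6]=[N+:3]=[O:8]`, is a chain of three atoms with N3 in the centre, joined by double bonds to N6 at one end and O8 at the other. As drawn, N6 carries the formal negative charge, N3 the formal positive charge, and O8 none. The alkyne `[CH:5]#[C:7]Cc1ccccn1` has its triple bond between C5 and C7. C5 is the terminal carbon and bears one hydrogen. C7 bears a methylene group, and this methylene links the alkyne to a pyridine ring at the carbon next to the ring nitrogen. The product `c1ccc(C[c:7]2[cH:5][o:8][n:3][n:6]2)nc1` contains a new five-membered ring of one oxygen, two nitrogens and two carbons, closed by O8-C5 and N6-C7. C5 now bears O8 and its hydrogen, C7 bears N6 and the methylene group, and N3 and N6 carry no formal charge. C5-C7, triple in the alkyne, is now a ring bond, as are O8-N3 and N3-N6, each double in nitrous oxide. In this class two molecules meet at the saddle point; its barriers here are measured from the separated molecules, at B3LYP-D3(BJ)/def2-SVP, on that level's own geometries and harmonic frequencies, each gas ideal at 1 atm, 298.15 K. Three terms lead from the electronic barrier to the free energy of activation: zero-point energy, thermal enthalpy, and minus the temperature times the entropy, each as a change. A correction of +10.3 kcal/mol leads from this step's barrier of 24.2 kcal/mol in electronic energy to 34.5 kcal/mol in free energy. +10.3 kcal/mol is the entropy term by itself: where two molecules moved and turned freely, one unit does so at the saddle point, and the rest has become vibration. Counted over 119 of the class's steps, the correction has a median of +11.0 kcal/mol; the middle four fifths reach from +10.5 kcal/mol to +12.3 kcal/mol; the step told here lies under that range. The rule to carry over: electronic barrier plus 11.0 kcal/mol gives the barrier in free energy, within 1.3 kcal/mol for at least four in five counted steps. Here: 24.2 kcal/mol plus 11.0 kcal/mol makes 35.2 kcal/mol, against 34.5 kcal/mol computed: 0.7 kcal/mol apart, inside the margin; the margin is the longer of that range's two sides from the median, so a step beyond the end nearer the median can still lie inside it.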